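Student: People quote several barriers for one saddle point, so which number is "the barrier" of this step?

Tutor: Start with the drawing: `O=c1o[cH:7][cH:3][c:8](-c2ccccc2)[cH:2]1.CS[C:1]#[CH:4]>>CS[C:1]1=[CH:4][C@@H:2]2C(=O)O[C@H:7]1[CH:3]=[C:8]2c1ccccc1`. The pyrone ring holds a ring oxygen and a carbonyl carbon side by side. C7 is bonded to that ring oxygen and C2 to the carbonyl carbon, while C8, bonded to C2 and C3, bears the phenyl group. On the alkyne, C1 carries the methylthio group and C4 carries a hydrogen.

The step drawn here, read from left to right, is a Diels-Alder reaction of a 2-pyrone with an alkyne.

The new bonds are C2-C4 and C7-C1. In the ring, C2-C8 drops to a single bond, C3-C7 drops to a single bond, and C8-C3 rises to a double bond, while in the alkyne C1-C4 drops from a triple to a double bond.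

There is one saddle point on this path, and it can carry several correct numbers. So let us ask plainly. How high does it stand? From which starting point is that height counted? How far does the figure move when the level of theory changes?

Take this as our reference: unless something else is named, an energy here is an electronic energy at ωB97M-V/def2-TZVP on geometries from B3LYP-D3(BJ)/def2-SVP in the gas phase, and a barrier is counted from the separated molecules. With that in place, the calculation gives a 20.4 kcal/mol barrier in electronic energy above the separated molecules at ωB97M-V/def2-TZVP//B3LYP-D3(BJ)/def2-SVP in the gas phase.

The same saddle point has a second count, and here the calculation finds a 26.3 kcal/mol barrier in electronic energy above the complex of the two partners at ωB97M-V/def2-TZVP//B3LYP-D3(BJ)/def2-SVP in the gas phase.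

How far apart do the two zeros lie? Counted from the complex of the two partners the barrier in electronic energy at B3LYP-D3(BJ)/def2-SVP in the gas phase is 8.2 kcal/mol higher than counted from the separated molecules. The depth of the complex is no sharp number here: in a double-zeta basis close partners borrow each other's basis functions, and that lowers both the complex and the transition state by a few kcal/mol against the separated molecules.

Now the geometries stay as they are, and we change the method alone. On the geometries optimised at B3LYP-D3(BJ)/def2-SVP, the saddle point's and those of the minima on both sides, the barrier in electronic energy above the separated molecules in the gas phase comes to 15.7 kcal/mol at B3LYP-D3(BJ)/def2-SVP, 18.8 kcal/mol at B3LYP-D3(BJ)/def2-TZVP, 19.2 kcal/mol at M06-2X/6-311+G(d,p), 13.0 kcal/mol at PBE0-D3(BJ)/def2-SVP and 20.4 kcal/mol at ωB97M-V/def2-TZVP.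

Let us take the shifts one at a time. Set against B3LYP-D3(BJ)/def2-SVP, B3LYP-D3(BJ)/def2-TZVP//B3LYP-D3(BJ)/def2-SVP raises the barrier, counted from the separated molecules, by 3.1 kcal/mol, both in electronic energy in the gas phase. Next, set against B3LYP-D3(BJ)/def2-SVP, M06-2X/6-311+G(d,p)//B3LYP-D3(BJ)/def2-SVP raises the barrier, counted from the separated molecules, by 3.5 kcal/mol, both in electronic energy in the gas phase. Finally, set against B3LYP-D3(BJ)/def2-SVP, PBE0-D3(BJ)/def2-SVP//B3LYP-D3(BJ)/def2-SVP lowers the barrier, counted from the separated molecules, by 2.7 kcal/mol, both in electronic energy in the gas phase.

And where does the step lead? The path has a reaction energy in electronic energy between the minima at the two ends of the path at ωB97M-V/def2-TZVP//B3LYP-D3(BJ)/def2-SVP in the gas phase that comes to -35.8 kcal/mol. The step also shows a reaction energy in electronic energy between the minima at the two ends of the path at B3LYP-D3(BJ)/def2-SVP in the gas phase that comes to -32.5 kcal/mol.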